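In `O=[C:5]1[O:6][CH2:9][C@@H:4]1C(F)(F)F>>O=[C:5]=[CH:4]C(F)(F)F.[O:6]=[CH2:9]`, two bonds have to break, C4-C9 and O6-C5, while C4-C5 rises to a double bond and C9-O6 rises to a double bond. The step drawn here, read from left to right, is a [2+2] cycloreversion of a beta-lactone to a ketene and a carbonyl compound. The left side is one molecule, the lactone `O=[C:5]1[O:6][CH2:9][C@@H:4]1C(F)(F)F`, with a four-membered ring. In that ring C5 is the carbonyl carbon of the ester group, O6 is its ring oxygen, and C9 is a methylene end. C4 carries the trifluoromethyl group and one hydrogen, and it is a stereocentre as drawn. The right side is two molecules. One is the ketene `O=[C:5]=[CH:4]C(F)(F)F`, built from C5 with its carbonyl oxygen and from C4 with its trifluoromethyl group. The other is formaldehyde `[CH2:9]=[O:6]`, built from C9 and O6. The stereocentre at C4 is gone on the product side. A reaction energy here is the product side's energy less the reactant side's, taken between the separate, relaxed molecules of the two sides; throughout this class one molecule becomes two; everything here is at B3LYP-D3(BJ)/def2-SVP in the gas phase, the geometries and harmonic frequencies too; free energies are for ideal gases at 298.15 K, each species at 1 atm. This step has an electronic reaction energy of 36.1 kcal/mol; in free energy it stands at 18.3 kcal/mol: a correction of -17.8 kcal/mol. The entropy term alone comes to -13.6 kcal/mol: two molecules move and turn freely where one did, and what was vibration is now free motion; beside the entropy term stands -4.2 kcal/mol of zero-point energy and thermal enthalpy. Leaving the class aside and counting all 8,144 computed steps in which one molecule becomes two, none larger than 24 non-hydrogen atoms, the median correction is -15.1 kcal/mol, four in five from -17.1 kcal/mol to -13.3 kcal/mol; a step of an unknown class can go by this: take 15.1 kcal/mol off its electronic reaction energy, give or take 2.0 kcal/mol. That margin comes from the steps counted, most of which lose a small molecule, and does not hold for every class: many steps that split a molecule take off about 18 kcal/mol. For the 167 steps counted in this class alone the correction has a median of -17.5 kcal/mol and spans -18.4 kcal/mol to -16.9 kcal/mol in four cases of five; the step told here stands inside that range. Knowing the class sharpens the estimate: take 17.5 kcal/mol off the electronic reaction energy of a further step to reach the one in free energy, margin 0.9 kcal/mol, as far as that range reaches from the median; both margins are on the correction between the two kinds of energy, neither on the level's own error. Here the rule by the count of molecules yields 21.0 kcal/mol and the calculation 18.3 kcal/mol: a gap of 2.7 kcal/mol, outside that rule's margin of 2.0 kcal/mol. The class's rule, worked likewise: 36.1 kcal/mol less 17.5 kcal/mol gives 18.6 kcal/mol, 0.3 kcal/mol from the computed 18.3 kcal/mol, inside the class's margin of 0.9 kcal/mol; of the two the class's rule lands nearer.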